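What happens to the bonds in the step `CC(=O)OC[C:8](=O)[O:6]/[CH:3]=[CH:4]\[CH:9]=[N:1]\C>>CC(=O)OC[C:8](=O)[N:1](C)/[CH:9]=[CH:4]\[CH:3]=[O:6]`, and what does its computed barrier say for a further step of its class?

N1-C8 has to be made and O6-C8 has to be broken. As drawn, from left to right, this step is a 1,5-shift of an acyl group from oxygen to nitrogen.

The reactant `C/[N:1]=[CH:9]/[CH:4]=[CH:3]\[O:6][C:8](=O)COC(C)=O` is an enol ester: O6 stands on the vinyl carbon C3 and carries the acyl carbon C8. C3 is doubly bonded to C4, and that double bond is drawn cis, with O6 and C9 on the same side. C9 is the carbon of an imine, doubly bonded to N1, and N1 bears a methyl group. C8 is a carbonyl carbon, and it also bears a methylene group that carries an acetoxy group. In the product `CC(=O)OC[C:8](=O)[N:1](C)/[CH:9]=[CH:4]\[CH:3]=[O:6]`, N1 is the nitrogen of an amide: it bears C8, the methyl group and C9. O6 is now the oxygen of an aldehyde at C3. Along the chain between the two heteroatoms, N1-C9 drops to a single bond, C9-C4 rises to a double bond, C4-C3 drops to a single bond, and C3-O6 rises to a double bond. The double bond of the product is drawn cis, with N1 and C3 on the same side.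

The structures are the gas-phase ones throughout, and a solvent model is laid on them in single-point calculations; as its zero a barrier has the reactant at its lowest located minimum; all barriers rest on electronic energies from B3LYP-D3(BJ)/def2-SVP. The barrier of this step is 10.6 kcal/mol in the gas phase, 9.8 kcal/mol in a conductor-like polarizable continuum model of acetonitrile, and the shift is -0.8 kcal/mol. Among the steps counted for the class, 155 in all, the same change of medium shifts the barrier by -1.8 kcal/mol in the median, and by -2.9 kcal/mol to -0.5 kcal/mol in eight of ten; this step belongs to those counted and lies within that span. If a further step of this class is in question, to get the barrier in the conductor-like model of acetonitrile, take 1.8 kcal/mol off the one in the gas phase; the margin that goes with the estimate is 1.3 kcal/mol, the farthest that the span runs from its median; such a margin leaves the continuum model's own error aside; more than half of the median shift is margin here (1.3 kcal/mol of 1.8 kcal/mol): the direction carries to a further step, the size much less so. For the step at hand, 10.6 kcal/mol less 1.8 kcal/mol gives 8.8 kcal/mol; in the conductor-like model of acetonitrile the calculation finds 9.8 kcal/mol, so that 1.0 kcal/mol lies between the two, inside the margin; without the 1.8 kcal/mol of the rule the gap is 0.8 kcal/mol, the smaller of the two: here the 1.8 kcal/mol takes the estimate further off.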